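Study note on one step, structures before anything else: `C(C[NH2+:4][C@@:2](OCC(F)(F)F)(c1cn(cc1)-c1c(cc2[nH]c(n(O)c(c2c1)=O)=O)C(F)(F)F)[O-:5])C.[nH:9]1cccc[c:11]1=[O:1]>>c1(=O)c2cc(-n3cc([C@:2]([NH:4]CCC)([OH:5])OCC(F)(F)F)cc3)c(cc2[nH]c(n1O)=O)C(F)(F)F.c1cc[c:11]([OH:1])[n:9]c1`.

The forecaster thought that charge separation across C2 should be very costly in the gas phase, and that neutralising it should release much energy. It reasoned that the trifluoroethoxy group and the electron-poor pyrrole substituent would tame the alkoxide only somewhat, and that O5 would remain a strong base. N4 should likewise remain a strong acid. The forecaster expected a short and strong contact from H9 to O5 in the reactants, with N9-H9 stretched. It reasoned that the pyridone would polarise, and that O1 would gain basicity as N9 lost its proton. The forecaster argued that a strong driving force and scant heavy-atom motion would govern the barrier. It judged that the main cost would be moving a light atom across a short gap between heavy atoms. Tightening the cyclic arrangement of weak contacts should add to that cost. The forecaster pictured the transition state as governed by H9 moving between N9 and O5. It reasoned that the compressed gap between those two atoms and the strong base at O5 should put H9 near the midpoint. The forecaster expected H9 slightly closer to O5 than to N9, on the reasoning that oxygen-hydrogen bonds would be shorter and that the alkoxide would pull hard.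

Now the drawing, read plainly. In the substrate, C2 bears O5 with a formal negative charge, the trifluoroethoxy oxygen, a carbon of the five-membered ring, and N4. N4 carries a formal positive charge, the propyl chain and H4. In the pyridone, H9 is on N9 and O1 is double-bonded to C11. O5-H9 and H4-O1 form; N4-H4 and N9-H9 break. In the products, N4 is neutral and O5 carries the former H9, and the pyridone is drawn as its hydroxypyridine form with the former H4 on O1.

The drawing shows a proton relay via 2-pyridone that turns a zwitterionic tetrahedral adduct into the neutral form.

A neural network potential named OrbMol v2 provided structures and energies. Barriers count from the reactant-side minimum, in gas-phase electronic energy; at the reactant end the molecules form a single complex.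

The step has a reaction energy that comes to -2.9 kcal/mol from one end of the path to the other, where the products stay together as one complex. At the transition state the calculation returns a barrier that comes to 4.4 kcal/mol, and the blind forecast of 3.0 kcal/mol for the barrier lies 1.4 kcal/mol under the calculated value. Only one starting conformer and arrangement of the partners was followed.

Now the proton H4 on N4. The reactant has an N4-H4 length of 1.04 Å at the path's reactant end, and the saddle point has N4-H4 at 1.10 Å in the transition structure. Its partner on O1 appears with H4-O1 at 1.48 Å in the transition structure, and the product has H4-O1 at 1.00 Å at the path's end.

GFN2-xTB yielded the Wiberg bond orders. Around H4, the saddle point carries N4-H4 with a bond order of 0.69 in the transition structure and H4-O1 with a bond order of 0.20. Two carbon-oxygen bonds belong in these notes too, with O5-C2 with a bond order of 1.11 and O1-C11 with a bond order of 1.39. Around H9, the same picture has O5-H9 with a bond order of 0.51 and N9-H9 with a bond order of 0.36.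

Last, the lengths around H9. The product has O5-H9 at 0.99 Å in the path's last minimum. The computed saddle point has O5-H9 measuring 1.15 Å in the transition state, and the guess of 1.22 Å for O5-H9 is 0.07 Å longer than the calculated value. On the nitrogen side, the reactant has N9-H9 of length 1.05 Å at the path's reactant end. The saddle point shows N9-H9 measuring 1.35 Å in the transition state, and the guess of 1.27 Å for N9-H9 is 0.08 Å shorter than the calculated value. The potential was built to copy ωB97M-V in def2-TZVPD. To match DFT on steps of this kind, the energy of the saddle point was lowered by three tenths of a kcal/mol. The electronic energies include no zero-point energy, and a hydrogen moves in this step.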